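What the forecaster could see was the pair of drawn structures, `C/[C:2](=[CH:3]\N)[C:6](=O)[C:5](C)(C)C` and `C[C:2](=[C:6]=O)[CH:3](N)[C:5](C)(C)C`, the list of bonds that change, and the method to be used; what it could not see was any energy, any length or any bond order. The structures alone already fix the bookkeeping. In the reactant the tert-butyl carbon C5 is bonded to the carbonyl carbon C6, and C6 is joined through C2 to C3, the carbon that carries the amino group. In the product C5 is bonded to C3. C5-C3 forms and C5-C6 breaks. C6-C2 rises to a double bond, and C2-C3 drops to a single bond. The reacting atoms C5, C6, C2 and C3 close a ring of four atoms at the transition state.

From these structures the forecaster reasoned that a shift of an alkyl group across three carbons should be intrinsically difficult. It thought that two features would ease the climb. A tertiary migrating carbon was expected to tolerate partial positive character, and the amino group was mistakenly expected to make C3 a natural acceptor for the migrating carbon; amino donation in fact makes C2, not C3, the nucleophilic end of the alkene. The forecaster pictured both partial bonds to C5 as long, since a tertiary group could approach neither terminus closely. The forecaster argued that exchanging a conjugated enaminone for a ketene and an isolated amine should cost energy, so the saddle point should lie late on the path. The forming bond was accordingly expected to be the shorter of the two.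

The geometry comes first. The optimised saddle point has C5-C3 measuring 2.43 Å at the transition state, against C5-C3 measuring 1.57 Å at the product end of the path. The blind forecast of 2.15 Å for C5-C3 at the transition state was 0.28 Å too short. The departing bond starts with C5-C6 measuring 1.56 Å at the reactant end of the path, and the saddle point has C5-C6 measuring 2.31 Å at the transition state. On this second distance, the forecast of 2.30 Å for C5-C6 was 0.01 Å too short, which counts as a hit. The guess that the forming bond would be the shorter of the two does not hold: it is the longer.

How far each bond has travelled is a separate question from its length. For what comes next, by bond order is meant the Wiberg bond order in the IAO basis, by charge the IAO charge, at B3LYP-D3(BJ)/def2-SVP. In the calculation C5-C3 has made 30% of its change in bond order at the transition state, while C5-C6 has made 65% of its change in bond order. The calculation also finds that on average the two forming and breaking bonds stand at 48% of their change in bond order. As to where the saddle point lies, the blind forecast that the transition state would be late does not hold: the transition state is central.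

The height of the climb remains. As a convention, energies are given in electronic energy at M06-2X/def2-TZVP//B3LYP-D3(BJ)/def2-SVP in the gas phase, unless something else is named, and a barrier is counted from the minimum at the reactant end of the path. The product side lies at a 12.5 kcal/mol reaction energy in electronic energy between the minima at the two ends of the path at M06-2X/def2-TZVP//B3LYP-D3(BJ)/def2-SVP in the gas phase. Across the three functionals, the barrier in electronic energy above the minimum at the reactant end of the path in the gas phase, always with the saddle point and the minima on both sides as optimised at B3LYP-D3(BJ)/def2-SVP, comes to 72.7 kcal/mol at B3LYP-D3(BJ)/def2-SVP, 78.0 kcal/mol at ωB97M-V/def2-TZVP and 78.1 kcal/mol at M06-2X/def2-TZVP. The blind forecast of 48.0 kcal/mol for the barrier in electronic energy above the minimum at the reactant end of the path at M06-2X/def2-TZVP//B3LYP-D3(BJ)/def2-SVP in the gas phase was 30.1 kcal/mol too low.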